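At the reactant end of the path stands one molecule, `C/[CH:2]=[N:7]/[CH:6]=O`. Its chain runs from a methyl group through C2 and N7 to C6, the carbon of a formyl group. C2 carries H2 and is doubly bonded to N7; N7 is singly bonded to C6; C6 is doubly bonded to oxygen and carries a hydrogen of its own. The reaction as drawn is `C/[CH:2]=[N:7]/[CH:6]=O>>C[C:2]#[N:7].O=[CH2:6]`. One molecule goes in and two come out: `C[C:2]#[N:7]`, which holds C2 and N7, and `[CH2:6]=O`, which holds C6 and H2.

Comparing the two sides, one reads off the bonds concerned. C6-H2 forms. C2-H2 breaks, and C6-N7 breaks. C2-N7 is a double bond on the left and a triple bond on the right. H2 thus moves from one carbon to another: C2 keeps its methyl group and N7 and has no hydrogen left, whereas C6 ends with two hydrogens and its oxygen. In the transition state the reacting atoms C2, H2, C6 and N7 form a ring of four atoms. Three matters are open: the place of the transition state on the path, its height, and the standing of the changing bonds there.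

As a convention, unless something else is named, an energy here is an electronic energy at B3LYP-D3(BJ)/def2-SVP in the gas phase, and a barrier is counted from the minimum at the reactant end of the path. Likewise, by bond order is meant the Wiberg bond order in the IAO basis. The atoms to look at are H2, C6 and N7. 5% into the stretch of the path in which the bonds change, the electronic energy at B3LYP-D3(BJ)/def2-SVP in the gas phase stands at 22.7 kcal/mol above the minimum at the reactant end of the path; C6-H2 is 2.03 Å long (bond order 0.01), C2-H2 is 1.12 Å long (0.89), C6-N7 is 1.47 Å long (0.96).

Where does the transition state lie? The transition state lies at 62% of the stretch of the path in which the bonds change. How high does it stand? The calculation assigns it a barrier of 73.9 kcal/mol in electronic energy above the minimum at the reactant end of the path at B3LYP-D3(BJ)/def2-SVP in the gas phase. Beside it stands a barrier of 73.2 kcal/mol in electronic energy above the minimum at the reactant end of the path at ωB97M-V/def2-TZVP//B3LYP-D3(BJ)/def2-SVP in the gas phase.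

What lengths and bond orders do C6-H2, C2-H2 and C6-N7 have at that place? 62% into the stretch of the path in which the bonds change, the electronic energy at B3LYP-D3(BJ)/def2-SVP in the gas phase stands at 73.9 kcal/mol above the minimum at the reactant end of the path; C6-H2 is 1.39 Å long (bond order 0.44), C2-H2 is 1.44 Å long (0.35), C6-N7 is 1.86 Å long (0.46). How do C2-H2 and C6-N7 compare there? At the transition state, C2-H2 and C6-N7 are about equally far along. How is the transition state to be placed between the two ends of the path? Judged by how far the bond changes have come, the transition state is central. Along the path the bonds change in one stage.

Then the bonds to look at are again C6-H2, C2-H2 and C6-N7. 74% into the stretch of the path in which the bonds change, the electronic energy at B3LYP-D3(BJ)/def2-SVP in the gas phase stands at 64.6 kcal/mol above the minimum at the reactant end of the path; C6-H2 is 1.19 Å long (bond order 0.73), C2-H2 is 1.70 Å long (0.10), C6-N7 is 1.93 Å long (0.28). The point at 74% of that stretch is not the path's end: its energy stands 51.5 kcal/mol above the minimum at the product end of the path. The calculation finds a reaction energy in electronic energy between the minima at the two ends of the path at B3LYP-D3(BJ)/def2-SVP in the gas phase that comes to 13.1 kcal/mol.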